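I begin where the forecaster began. It saw the structures and the bonds that change, along with the level and the medium. It saw no number from the calculation. I take up the same drawing. The step is `c1ccc([N+:7](=[CH2:8])[O-:4])cc1.c1coc([C:9]#[CH:2])n1>>c1ccc([N:7]2[CH2:8][CH:2]=[C:9](c3ncco3)[O:4]2)cc1`. As drawn, from left to right, this step is a 1,3-dipolar cycloaddition of a nitrone to an alkyne. Partner A is `[CH2:8]=[N+:7]([O-:4])c1ccccc1`, which bears O4, N7 and C8, and partner B is `[CH:2]#[C:9]c1ncco1`, which bears C2 and C9.

I read the atoms now. N7 carries the phenyl ring and is bonded to both C8 and O4. C8 is a methylene end with no substituent. C2 is the terminal alkyne carbon. C9 bears the oxazolyl group. Two bonds form: C8-C2 and O4-C9. C8-N7 drops to a single bond. C2-C9 drops to a double bond. The product ring holds five atoms: N7, C8, C2, C9 and O4.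

Now the forecast. The forecaster reasoned that C8 was the accessible end of the dipole, and mistook it for the nucleophilic end, which in a nitrone is the oxygen. It expected C8 to pair with C2. It expected O4 to close onto C9, a substituted, conjugated carbon. The forecaster concluded that C8-C2 would be considerably more advanced than O4-C9. The forecaster thought the oxazolyl group would make the alkyne a better acceptor. It argued that this would bring the barrier below that of an unactivated alkyne. It thought the phenyl group on N7 would temper the dipole slightly. The forecaster judged the step to be strongly exothermic, since a triple bond would give way to a double bond and two new sigma bonds. It concluded that the transition state should be early. From all this it guessed one value for the barrier and one length for each forming bond.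

Now the calculation. How high is the saddle point? Unless the sentence names something else, read every energy as electronic energy at PBE0-D3(BJ)/def2-TZVP on geometries from B3LYP-D3(BJ)/def2-SVP in the gas phase and every barrier as measured from the separated molecules. In the computed profile, the barrier in electronic energy above the separated molecules in the gas phase, always with the saddle point and the minima on both sides as optimised at B3LYP-D3(BJ)/def2-SVP, comes to 8.0 kcal/mol at B3LYP/6-31G(d), 7.9 kcal/mol at ωB97M-V/def2-TZVP, 7.7 kcal/mol at ωB97X-D/6-311+G(d,p) and 4.3 kcal/mol at PBE0-D3(BJ)/def2-TZVP. The blind forecast of 14.0 kcal/mol for the barrier in electronic energy above the separated molecules at PBE0-D3(BJ)/def2-TZVP//B3LYP-D3(BJ)/def2-SVP in the gas phase lies 9.7 kcal/mol over the calculated value.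

For the whole step I note a -58.0 kcal/mol reaction energy between the separate, relaxed molecules of the two sides, in electronic energy at PBE0-D3(BJ)/def2-TZVP//B3LYP-D3(BJ)/def2-SVP in the gas phase. The path has a single stage.

What does each partner pay at the saddle point? The electronic distortion energy of partner A at B3LYP-D3(BJ)/def2-SVP in the gas phase, 9.0 kcal/mol, is larger than that of partner B, 7.8 kcal/mol. Against those costs stands an electronic interaction energy of -15.1 kcal/mol between the two distorted partners at the transition state at B3LYP-D3(BJ)/def2-SVP in the gas phase.

Now the geometry, one bond at a time. The optimised structure has C8-C2 at 2.12 Å at the transition state. The forecast of 2.15 Å for C8-C2 is 0.03 Å longer than the calculated value and counts as a hit. I move to the carbon-oxygen bond. Here the saddle point shows O4-C9 at 2.34 Å. The forecast of 2.40 Å for O4-C9 is 0.06 Å longer than the calculated value and counts as a hit. For scale, the finished ring has C8-C2 at 1.51 Å at the product end of the path and O4-C9 at 1.37 Å.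

Next I want a measure beyond lengths. By bond order is meant the Wiberg bond order in the IAO basis, by charge the IAO charge, at B3LYP-D3(BJ)/def2-SVP. I take the charges in pairs, each reactant value beside its saddle point value. At the methylene end I find a charge of -0.27 e on C8 at the reactant end of the path, then a charge of -0.19 e on C8 at the transition state. The oxygen end shows a charge of -0.50 e on O4 at the reactant end of the path, then a charge of -0.43 e on O4 at the transition state. At the terminal alkyne carbon I read a charge of -0.18 e on C2 at the reactant end of the path, then a charge of -0.20 e on C2 at the transition state. Its neighbour shows a charge of -0.03 e on C9 at the reactant end of the path, then a charge of -0.02 e on C9 at the transition state. Partner A has given up 0.07 e of charge at the transition state, and partner B has taken up 0.07 e of charge at the transition state.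

How far have the bonds come? The bonds already on the drawing show a bond order of 1.35 for C8-N7 at the transition state, a bond order of 2.47 for C2-C9 and a bond order of 1.28 for N7-O4. The forming bonds show a bond order of 0.37 for C8-C2 and a bond order of 0.20 for O4-C9. C8-C2 stands at 36% of its change in bond order, and O4-C9 stands at 19% of its change in bond order. The two forming bonds have made 27% of their change in bond order on average. The blind forecast that the transition state would be early holds: the saddle point is early.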